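What sits on the reacting atoms of `[F:1][C:6][F:7].CN(C)C(=O)C(C)(C)[C:2]#[CH:9]>>CN(C)C(=O)C(C)(C)[C:2]1=[CH:9][C@:6]1([F:1])[F:7]`? C6 carries two fluorine atoms, F1 and F7, and nothing else: it is the carbene carbon of `F[C]F`, bonded to those two atoms alone. C9 is the end of the triple bond and carries one hydrogen. C2 is the other carbon of that triple bond, and it carries a carbon that bears two methyl groups and a dimethylamide group. So the dimethylamide group stands one carbon away from C2, and the two methyl groups stand on that same carbon.

What do the two molecules become? The alkyne is `C#CC(C)(C)C(=O)N(C)C`, and the product is `CN(C)C(=O)C(C)(C)C1=CC1(F)F`. Every atom of both partners appears in that product. Its ring has three carbon atoms, and the chain that ends in the dimethylamide group stays attached to that ring.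

The step drawn here, read from left to right, is an addition of a singlet carbene to an alkyne (a cyclopropene forms).

Which bonds form, and between which atoms? Two bonds form, C6-C9 and C6-C2, and both of them start from C6. As drawn, nothing breaks. The carbene carbon ends up bonded to four atoms: F1, F7, C9 and C2. These three carbons, C6, C9 and C2, are the atoms of the product's ring.

What becomes of the link between C9 and C2? C9-C2 is drawn as a triple bond in the alkyne and as a double bond in the product. The same two atoms stay joined, and in the product that double bond is part of the ring.

What stays where it was? F1 and F7 both remain on C6, the hydrogen remains on C9, and C2 keeps its substituent.

Are the two new bonds alike as drawn? C6-C9 ends at the carbon with the hydrogen, and C6-C2 ends at the carbon with the substituent. The two ends of the triple bond differ, so the drawing gives two distinct bonds from C6.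

How far a bond has come means the share that it has made of its change in Wiberg bond order between the path's two ends; energies are electronic, at B3LYP-D3(BJ)/def2-SVP, in the gas phase, counted from the complex of the two partners. The step has a barrier of 10.0 kcal/mol and a reaction energy of -53.8 kcal/mol. The saddle point in numbers: C6-C9 2.50 Å (bond order 0.35) and C6-C2 1.96 Å (bond order 0.41).

On the mean the two forming bonds have come 37% of their way at the saddle point; the 207 steps of its class computed alike show a median of 27%, eight of ten between 20% and 36%: this step lies at the upper edge of that span, within a point of its end. Cut in two at their median reaction energy, -55.8 kcal/mol, these steps part so: the more downhill half has its saddle points at a median of 25%, the other half at 32%: in this class the bonds have come less far at the saddle points of the more downhill steps; this step is of the less downhill half. Its class beside two others computed alike, in the order of their median reaction energies; each gives that median and the median of how far the bonds have come at the saddle points: this step's own class, 207 steps: -55.8 kcal/mol, 27%; 179 steps of the kind a [4+2] cycloaddition of an alpha-oxoketene with a carbonyl compound to a 1,3-dioxin-4-one: -23.6 kcal/mol, 23%; 79 steps of the kind a 1,3-dipolar cycloaddition of nitrous oxide to an alkene: +0.9 kcal/mol, 42%. In this step's class the bonds have come within 9 points of the class's median in eight of ten or more of the steps: so much to allow for on a next step of the class; less far the more downhill that next step is. At the more reliable ωB97M-V/def2-TZVP the median reaction energy for the 1,3-dipolar cycloaddition of nitrous oxide to an alkene would be about -5 kcal/mol in place of +0.9 kcal/mol, so over half of the steps counted for it are downhill, not uphill.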